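How high is the barrier when the saturated ring at the centre of this molecule changes its shape? The drawing is the place to start.

`C(n1cc(S(=O)([N:3]2[CH2:4][CH2:2][N:1](Cn3c(nc4cnccc34)C)[CH2:5][CH2:6]2)=O)c2c1cc(-c1ccc(F)cc1)cc2)(N(C)C)=O`

No bond forms or breaks: this is a piperazine ring passing out of its chair. The ring runs N1-C2-C4-N3-C6-C5 and returns to N1, with its two nitrogens facing each other across it. Both energies and geometries are those of OrbMol v2, which is a neural network potential. The four ring carbons C2, C4, C5 and C6 are methylene groups and carry only hydrogens, and all the substitution sits on the nitrogens. N1 holds a methylene link to the imidazole part of a fused imidazopyridine, and that imidazole part bears a methyl group. N3 holds a sulfonyl group, whose sulfur is bonded to the indole carbon next to the ring-fusion carbon of the five-membered ring. The indole nitrogen bears a dimethylcarbamoyl group, and the benzene ring of the indole bears a fluorophenyl group. These groups hang from the moving ring as passengers on its two nitrogens.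

The drawing leaves several questions open. Which shapes does the ring take at the two ends of the path? How much pucker does it keep at the saddle point? Does N3, bonded to the sulfonyl group, stay pyramidal along the way? What does the second form cost in energy, and how high is the barrier for its return?

The potential was trained to match ωB97M-V/def2-TZVPD. A chair lies at the start and a twist-boat at the end. At the saddle point the total pucker of the ring comes to 0.56 Å; it is 0.55 Å in the chair and 0.76 Å in the twist-boat. The angle sum at N3 moves from about 345° through 359° at the transition state to about 345°.

Counting starts at the starting form, in gas-phase electronic energy. The path from the chair crosses an 11.4 kcal/mol barrier. A single starting conformer lies behind the barrier. The second minimum sits 2.5 kcal/mol above the first, and that form faces a barrier of 8.9 kcal/mol for the way back. Other ways out of this chair, and the other chair, were not computed.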